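In `O=[S@@:4](c1ccccc1Cl)[O:6][CH2:9][C:5]#[CH:7]>>O=[S@:4](c1ccccc1Cl)([CH:7]=[C:5]=[CH2:9])=[O:6]`, the sulfur atom S4 carries a terminal oxygen, the oxygen O6 and a benzene ring with a chlorine on the carbon next to the one bonded to S4. The step drawn here, read from left to right, is a [2,3] rearrangement of a propargyl sulfinate to an allenyl sulfone. The reactant is a sulfinate ester: O6 joins S4 to the methylene carbon C9, and C9 is bonded to C5, the inner carbon of a terminal alkyne whose outer carbon C7 bears one hydrogen. The product is a sulfone in which S4 has four neighbours, and C7, C5 and C9 make up an allene with a methylene end at C9. The new bond C7-S4 forms at the alkyne terminus, and the bond C9-O6 breaks. O6-S4 rises to a double bond, C5-C9 rises to a double bond, and the triple bond C7-C5 becomes a double bond. At the saddle point, the reacting atoms S4, O6, C9, C5 and C7 form a ring of five atoms. The structures are the gas-phase ones throughout, and a solvent model is laid on them in single-point calculations; barriers are heights above the reactant at its lowest located minimum; barriers are told in electronic energy, at B3LYP-D3(BJ)/def2-SVP. This step has a barrier of 33.4 kcal/mol in the gas phase and one of 32.7 kcal/mol in a conductor-like polarizable continuum model of toluene, and the shift is -0.7 kcal/mol. With 79 steps of this class counted, the barrier shifts by a median of -1.0 kcal/mol, in eight of ten steps by -1.6 kcal/mol to -0.7 kcal/mol; this step, itself counted, lies at the upper edge of that span. With a further step of the class in view, the barrier in the conductor-like model of toluene is estimated as the one in the gas phase less 1.0 kcal/mol, in most cases within 0.6 kcal/mol, the span's greatest distance from the median; such a margin leaves the continuum model's own error aside; more than half of the median shift is margin here (0.6 kcal/mol of 1.0 kcal/mol): the direction carries to a further step, the size much less so. Taking this step as the case, 33.4 kcal/mol less 1.0 kcal/mol is 32.4 kcal/mol, while the conductor-like model of toluene gives 32.7 kcal/mol, a distance of 0.3 kcal/mol, inside the margin; the barrier in the gas phase, left as it is, lies 0.7 kcal/mol from the value computed in the conductor-like model of toluene.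

How often such an estimate holds was counted on some computed cases of the class; for further cases it may hold less often.

A basis as small as def2-SVP describes oxidised sulfur poorly. On the same geometries the more reliable ωB97M-V/def2-TZVP gives this step a gas-phase barrier of 28.3 kcal/mol.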